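The forecaster saw the two drawn structures, `C=[C:3](N)[CH:4](C)[C:5](C)=[O:1]` and `C=C(N)O/C(C)=C/C`, the bonds that change, and the method to be used. It saw no energy, no length and no bond order from the calculation.

What do the structures say by themselves? C3 carries the amino group and a terminal methylene. In the reactant it is bonded to C4, which bears a methyl group and sits next to the carbonyl carbon C5. In the product C3 is bonded to O1. So C3-C4 breaks and C3-O1 forms. C5-O1 drops to a single bond, and C5-C4 rises to a double bond. The labelled reaction is `C=[C:3](N)[CH:4](C)[C:5](C)=[O:1]>>C=[C:3](N)[O:1]/[C:5](C)=[CH:4]/C`. The reacting atoms C3, C4, C5 and O1 form a ring of four atoms at the transition state.

How did the reasoning run toward the barrier? The forecaster reasoned that a ring this small would offer no comfortable way of exchanging the bonds. It thought that polarisation would make the shift possible at all. The forecaster pictured the nitrogen lone pair supporting a cationic C3 as C3-C4 lengthened, and it pictured the remainder as an enolate over C4, C5 and O1. O1 was expected to capture C3 before the fragments could separate. Even with that help the forecaster judged that the rearrangement should be costly.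

And toward the geometry? The forecaster argued that C3-C4 would have to stretch a good way before O1 could reach C3, so both partial bonds were expected to be long. The forecaster reasoned that exchanging a ketone carbonyl for an enol ether and an alkene should cost energy, so it expected the saddle point to lie beyond the midpoint of the path.

Now to the optimised saddle point, beginning with the new bond. It shows C3-O1 at 1.95 Å at the transition state, against C3-O1 at 1.37 Å at the product end of the path. The blind forecast of 1.95 Å for C3-O1 at the transition state was exactly right, which counts as a hit.

The next question is the old bond. The path begins with C3-C4 at 1.52 Å at the reactant end of the path, and the saddle point has C3-C4 at 2.19 Å at the transition state. For this distance, the forecast of 2.15 Å for C3-C4 was 0.04 Å too short, which counts as a hit.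

How high is the climb? A convention comes first: barriers are counted from the minimum at the reactant end of the path; unless something else is named they are given in electronic energy, in the gas phase, at ωB97M-V/def2-TZVP//B3LYP-D3(BJ)/def2-SVP. The calculation gives a barrier in electronic energy above the minimum at the reactant end of the path at ωB97M-V/def2-TZVP//B3LYP-D3(BJ)/def2-SVP in the gas phase that comes to 86.8 kcal/mol. On the height of that climb, the blind forecast of 42.0 kcal/mol for the barrier in electronic energy above the minimum at the reactant end of the path at ωB97M-V/def2-TZVP//B3LYP-D3(BJ)/def2-SVP in the gas phase was 44.8 kcal/mol too low. The two minima are separated by a 20.5 kcal/mol reaction energy in electronic energy between the minima at the two ends of the path at ωB97M-V/def2-TZVP//B3LYP-D3(BJ)/def2-SVP in the gas phase.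

Where on the path does the saddle point stand? Here by bond order is meant the Wiberg bond order in the IAO basis, by charge the IAO charge, at B3LYP-D3(BJ)/def2-SVP. Computed for the new bond, C3-O1 stands at 36% of its change in bond order at the transition state, and for the old bond, C3-C4 stands at 62% of its change in bond order. On average the two forming and breaking bonds stand at 49% of their change in bond order. The blind forecast that the transition state would be late does not hold: the saddle point is central.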